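`C=C/[CH:5]=[N+:1](/C)[CH2-:8].Cl[C:9]#[CH:2]`

A vinyl group and a hydrogen sit on C5 of the ylide `C=C/[CH:5]=[N+:1](\[CH2-:8])C`, a methyl group sits on N1, and C8 carries two hydrogens; in the alkyne `[CH:2]#[C:9]Cl`, C9 bears a chlorine atom and C2 a hydrogen. The step as drawn is `C=C/[CH:5]=[N+:1](/C)[CH2-:8].Cl[C:9]#[CH:2]>>C=C[C@@H:5]1[N:1](C)[CH2:8][CH:2]=[C:9]1Cl`. As drawn, from left to right, this step is a 1,3-dipolar cycloaddition of an azomethine ylide to an alkyne. The ylide carries a formal positive charge on N1 and a formal negative charge on C8. The product `C=C[C@H:5]1[C:9](Cl)=[CH:2][CH2:8][N:1]1C` is a neutral five-membered ring of N1, C8, C2, C9 and C5. Two bonds are new on the product side: C5-C9 forms between the vinyl-bearing carbon and the chlorine-bearing carbon, and C8-C2 forms between the methylene carbon and the hydrogen-bearing alkyne carbon. C5-N1 drops to a single bond, and C9-C2 drops to a double bond. No atom leaves either partner. In the ring, C5 holds four different groups and is drawn as a stereocentre. The geometries come from B3LYP-D3(BJ)/def2-SVP and stay the same at both levels; by reaction energy is meant the difference between the separate, relaxed molecules of the two sides; all energies are electronic energies in the gas phase. At B3LYP-D3(BJ)/def2-SVP this step's reaction energy is -84.9 kcal/mol; at B3LYP-D3(BJ)/def2-TZVP it is -78.1 kcal/mol: a shift of +6.8 kcal/mol. For this class (482 counted steps), the shift has its median at +7.2 kcal/mol; +5.8 kcal/mol to +8.2 kcal/mol holds eight of ten; this step is among those counted and lies inside that span. For a further step in this class, add 7.2 kcal/mol to its reaction energy at B3LYP-D3(BJ)/def2-SVP to estimate the one at B3LYP-D3(BJ)/def2-TZVP, allowing 1.4 kcal/mol (how far that span reaches from its median); that margin is on the change of level alone. On this step: -84.9 kcal/mol plus 7.2 kcal/mol gives -77.7 kcal/mol; the calculation at B3LYP-D3(BJ)/def2-TZVP has -78.1 kcal/mol; the difference, 0.4 kcal/mol, is inside the margin. On the same geometries the more reliable ωB97M-V/def2-TZVP gives this step a reaction energy of -90.1 kcal/mol.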